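`CCCC(=O)[N:5]=[S@:9](C)[CH2:7][CH:2]=[CH2:4]`

The reacting atoms sit in a compact arrangement of groups. Sulfur S9 carries a methyl group and the allyl chain through C7, and it is double-bonded to N5, which carries an acyl group. The chain runs from C7 through C2 to the terminal carbon C4, and the double bond of the chain lies between C2 and C4. The step as drawn is `CCCC(=O)[N:5]=[S@:9](C)[CH2:7][CH:2]=[CH2:4]>>CCCC(=O)[N:5]([CH2:4][CH:2]=[CH2:7])[S:9]C`.

As drawn, from left to right, this step is a [2,3] rearrangement of an allyl sulfilimine to an N-allyl sulfenamide.

In the structure on the right, N5 carries the acyl group, S9 and the allyl chain through C4, and S9 keeps its methyl group. C4-N5 forms and C7-S9 breaks. C4-C2 and N5-S9 drop to single bonds, and C2-C7 rises to a double bond.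

The forecaster reasoned that electrons should flow around the ring of S9, N5, C4, C2 and C7 with no intermediate, so the path should run in one stage. The forecaster argued that the acyl group on N5 should polarise the sulfur-nitrogen double bond and, mistakenly, that it should make N5 a ready nucleophile toward C4; an acyl group in fact draws electron density from the nitrogen and makes it less nucleophilic. The forecaster reasoned that this rearrangement should need only mild warming, and it set its figure for the barrier from that. The forecaster pictured a weak C7-S9 bond that would stretch before C4-N5 had formed much. The forecaster concluded that C7-S9 would change before C4-N5. The transition state should then sit roughly midway, neither very early nor very late.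

Unless something else is named, an energy here is an electronic energy at B3LYP-D3(BJ)/def2-SVP in the gas phase, and a barrier is counted from the minimum at the reactant end of the path. Charges are IAO charges and bond orders are Wiberg bond orders in the IAO basis.

The bonds to look at are C4-N5 and C7-S9. 50% into the stretch of the path in which the bonds change, the electronic energy at B3LYP-D3(BJ)/def2-SVP in the gas phase stands at 11.7 kcal/mol above the minimum at the reactant end of the path; C4-N5 is 2.33 Å long (bond order 0.25), C7-S9 is 2.33 Å long (0.46).

Where does the transition state lie? The transition state lies at 51% of the stretch of the path in which the bonds change. The blind forecast that the transition state would be central does not hold: the two forming and breaking bonds have made 38% of their change in bond order at the transition state, on average: by that measure (under 40% early, over 60% late) it is early; where it lies on the way, in per cent of the stretch, is another measure.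

Do the two bonds change jointly or one after the other? The blind forecast that C7-S9 would change before C4-N5 along the path holds: along the path C7-S9 changes before C4-N5. On the same stretch, C7-S9 reaches half of its change at 51% of the stretch of the path in which the bonds change, and C4-N5 reaches half of its change at 68% of that stretch.

The blind forecast that the path would run in one stage holds: the path runs in one stage.

The climb to the saddle point comes to a 22.4 kcal/mol barrier in electronic energy above the minimum at the reactant end of the path at ωB97M-V/def2-TZVP//B3LYP-D3(BJ)/def2-SVP in the gas phase. Beside it stands an 11.7 kcal/mol barrier in electronic energy above the minimum at the reactant end of the path at B3LYP-D3(BJ)/def2-SVP in the gas phase. The blind forecast of 20.0 kcal/mol for the barrier in electronic energy above the minimum at the reactant end of the path at B3LYP-D3(BJ)/def2-SVP in the gas phase was 8.3 kcal/mol too high.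

On the product side of the saddle point, attention returns to C4-N5 and C7-S9. 99% into the stretch of the path in which the bonds change, the electronic energy at B3LYP-D3(BJ)/def2-SVP in the gas phase stands at 12.5 kcal/mol below the minimum at the reactant end of the path; C4-N5 is 1.53 Å long (bond order 0.92), C7-S9 is 2.81 Å long (0.05). At 99% of that stretch the path is not yet at its end: the energy there lies 13.8 kcal/mol above the minimum at the product end of the path. The calculation gives a -26.3 kcal/mol reaction energy in electronic energy between the minima at the two ends of the path at B3LYP-D3(BJ)/def2-SVP in the gas phase. The def2-SVP basis is too small for the bonds of oxidised sulfur. With the geometries unchanged, a better level, ωB97M-V/def2-TZVP, gives this step a reaction energy of -18.8 kcal/mol.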